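`C[CH:3]([N:8]=[C:1]=O)[C:4](=O)[OH:5]`

A: Read the step off its labels. Two bonds have to be made, C4-H3 and C1-O5, and two have to be broken, C3-H3 and C4-O5. The reactant is `C[CH:3]([N:8]=[C:1]=O)[C:4](=O)[OH:5]` and the product is `C/[C:3](=[N:8]/[C:1](=O)[OH:5])[CH:4]=O`.

B: So the hydroxyl oxygen O5 leaves the acid carbon C4 and ends on the isocyanate carbon C1, while H3 moves from C3 to C4. What becomes of the nitrogen?

A: As drawn, C3-N8 rises to a double bond, and C1-N8 drops to a single bond. C4 ends as an aldehyde carbon and C1 as the carbon of a new acid group.

B: And the shape at the saddle point?

A: There the reacting atoms form a ring of six atoms. The saddle point and the minima on both sides of it were optimised at B3LYP-D3(BJ)/def2-SVP; the other levels are single points on those geometries.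

B: Then two things are open. How high is the barrier? And how far does the number differ when the level is changed? State your convention before any energy.

A: Here it is: barriers are counted from the minimum at the reactant end of the path; unless something else is named they are given in electronic energy, in the gas phase, at B3LYP-D3(BJ)/def2-SVP.

B: Shifts ahead of totals, please. Start with the level that keeps the basis set.

A: For that one, going from B3LYP-D3(BJ)/def2-SVP to B3LYP/def2-SVP//B3LYP-D3(BJ)/def2-SVP, in electronic energy in the gas phase, moves the barrier, counted from the minimum at the reactant end of the path, by 0.5 kcal/mol, which counts as about the same.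

B: And the other level, with its own basis set?

A: In that case, going from B3LYP-D3(BJ)/def2-SVP to ωB97M-V/def2-TZVP//B3LYP-D3(BJ)/def2-SVP, in electronic energy in the gas phase, moves the barrier, counted from the minimum at the reactant end of the path, by 0.3 kcal/mol, which counts as about the same.

B: Now the barriers themselves, in that order of levels.

A: For this transfer of O5 and H3, with the saddle point and the minima on both sides kept as optimised at B3LYP-D3(BJ)/def2-SVP, the barrier in electronic energy above the minimum at the reactant end of the path in the gas phase comes to 75.6 kcal/mol at B3LYP-D3(BJ)/def2-SVP, 76.1 kcal/mol at B3LYP/def2-SVP and 75.9 kcal/mol at ωB97M-V/def2-TZVP.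

B: Where does the product lie relative to the reactant? Begin with the geometry's own level.

A: The computed result is a reaction energy in electronic energy between the minima at the two ends of the path at B3LYP-D3(BJ)/def2-SVP in the gas phase that comes to 19.9 kcal/mol.

B: And the single points?

A: One of them yields a reaction energy in electronic energy between the minima at the two ends of the path at B3LYP/def2-SVP//B3LYP-D3(BJ)/def2-SVP in the gas phase that comes to 19.9 kcal/mol.

B: The remaining level?

A: There the two ends of the path are separated by a reaction energy in electronic energy between the minima at the two ends of the path at ωB97M-V/def2-TZVP//B3LYP-D3(BJ)/def2-SVP in the gas phase that comes to 18.6 kcal/mol.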